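Let us begin with what all four paths share. On the board stand the same two molecules each time, the diene `Cl[C:5]1=[CH:3]C[CH:4]=[CH:8]1` and the alkene `NC(=O)[CH:2]=[CH2:9]`. Chlorine stands on C5, one of the two inner carbons of the diene, and the diene's two ends are C3 and C4. The amide group stands on C2, and C9 is the methylene end of the alkene. Two new carbon-carbon bonds join the molecules, and at the transition state the reacting atoms form a ring of six atoms, with the amide carbonyl group s-cis to the C2-C9 double bond on every path. The rest of the bookkeeping is common too: C5-C8 rises to a double bond, C3-C5 drops to a single bond, C8-C4 drops to a single bond and C2-C9 drops to a single bond.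

The fork lies in which end meets which. On the two meta paths C3-C2 forms and C4-C9 forms; the endo meta path, for instance, is `Cl[C:5]1=[CH:3]C[CH:4]=[CH:8]1.NC(=O)[CH:2]=[CH2:9]>>NC(=O)[C@@H:2]1[C@H:3]2C[C@H:4]([CH:8]=[C:5]2Cl)[CH2:9]1`. On the two para paths C3-C9 forms and C4-C2 forms, as in the exo para path, `Cl[C:5]1=[CH:3]C[CH:4]=[CH:8]1.NC(=O)[CH:2]=[CH2:9]>>NC(=O)[C@@H:2]1[C@@H:4]2C[C@@H:3]([C:5](Cl)=[CH:8]2)[CH2:9]1`. Each pairing then goes by two names, endo and exo, and we carry four paths along: endo meta, exo meta, exo para and endo para. Their products, in that order, are `NC(=O)[C@H]1C[C@H]2C=C(Cl)[C@@H]1C2`, `NC(=O)[C@H]1C[C@@H]2C=C(Cl)[C@H]1C2`, `NC(=O)[C@H]1C[C@H]2C[C@@H]1C=C2Cl` and `NC(=O)[C@H]1C[C@@H]2C[C@H]1C=C2Cl`.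

Three questions stand open. How far have the new bonds come at each transition state? How high is each barrier? And of the two new bonds on a path, which has come further?

One convention for what comes: by bond order is meant the Wiberg bond order in the IAO basis, at B3LYP-D3(BJ)/def2-SVP. A second one, for the energies: the level is ωB97M-V/def2-TZVP//B3LYP-D3(BJ)/def2-SVP in the gas phase and the energies are given in electronic energy, unless something else is named; a barrier is counted from the separated molecules.

We take the endo meta path to its saddle point. The optimised structure has C3-C2 at 2.37 Å and C4-C9 at 2.09 Å at the transition state of the endo meta path, and the two forming bonds have made 38% of their change in bond order on average. For the height of this saddle point we come to a 13.7 kcal/mol barrier in electronic energy above the separated molecules at ωB97M-V/def2-TZVP//B3LYP-D3(BJ)/def2-SVP in the gas phase on the endo meta path.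

Now the exo meta path, with the same pairing of ends. Its saddle point shows C3-C2 at 2.32 Å and C4-C9 at 2.14 Å at the transition state of the exo meta path, and the two forming bonds have made 38% of their change in bond order on average. This path has a 12.5 kcal/mol barrier in electronic energy above the separated molecules at ωB97M-V/def2-TZVP//B3LYP-D3(BJ)/def2-SVP in the gas phase on the exo meta path.

We cross over to the exo para path. In the calculation we find C3-C9 at 2.08 Å and C4-C2 at 2.40 Å at the transition state of the exo para path, and the two forming bonds have made 38% of their change in bond order on average. Here we arrive at a 12.0 kcal/mol barrier in electronic energy above the separated molecules at ωB97M-V/def2-TZVP//B3LYP-D3(BJ)/def2-SVP in the gas phase on the exo para path.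

Last comes the endo para path. Its computed structure has C3-C9 at 2.08 Å and C4-C2 at 2.42 Å at the transition state of the endo para path, and the two forming bonds have made 37% of their change in bond order on average. This path shows a 12.8 kcal/mol barrier in electronic energy above the separated molecules at ωB97M-V/def2-TZVP//B3LYP-D3(BJ)/def2-SVP in the gas phase on the endo para path.

Now we set the barriers side by side, beginning with the two exo paths. The barrier in electronic energy above the separated molecules at ωB97M-V/def2-TZVP//B3LYP-D3(BJ)/def2-SVP in the gas phase of the exo para path and that of the exo meta path lie 0.5 kcal/mol apart, which counts as about the same. The exo para path and the exo meta path lie too close to name a winner. Next we bring in the endo para path. The barrier in electronic energy above the separated molecules at ωB97M-V/def2-TZVP//B3LYP-D3(BJ)/def2-SVP in the gas phase of the exo para path and that of the endo para path lie 0.8 kcal/mol apart, which counts as about the same. And the endo meta path? From the exo para path to the endo meta path the barrier in electronic energy above the separated molecules at ωB97M-V/def2-TZVP//B3LYP-D3(BJ)/def2-SVP in the gas phase goes up by 1.7 kcal/mol, from 12.0 kcal/mol to 13.7 kcal/mol. Over all four paths the calculation gives a range of 1.7 kcal/mol between the lowest and the highest value of the barrier in electronic energy above the separated molecules at ωB97M-V/def2-TZVP//B3LYP-D3(BJ)/def2-SVP in the gas phase in the series.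

Then the shape of the saddle points, one question at a time. Which new bond has come further on the para paths? C3-C9 is further along than C4-C2 at the transition state of the exo para path, and at the transition state of the endo para path, C4-C2 is less advanced than C3-C9. On the meta paths, how do the two distances stand? C4-C9 at the transition state of the exo meta path, 2.14 Å, is shorter than C3-C2, 2.32 Å, and C4-C9 at the transition state of the endo meta path, 2.09 Å, is shorter than C3-C2, 2.37 Å. How even is the bond making on each path? The meta paths come to a synchronicity of 0.82 at the transition state of the endo meta path and a synchronicity of 0.87 at the transition state of the exo meta path. The para paths come to a synchronicity of 0.79 at the transition state of the exo para path and a synchronicity of 0.77 at the transition state of the endo para path. And where on the way to the products do these saddle points stand? The transition state is early in all four paths.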